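Start with the drawing: `C[C@@:4]1([CH:1]=O)[CH:3]=[CH:6][CH:8]=[C:2]1[N+](=O)[O-]>>C[C:4]1=[C:2]([N+](=O)[O-])[CH:8]=[CH:6][C@H:3]1[CH:1]=O`. You are looking at a five-membered carbon ring. Which groups sit on the reacting atoms? C4 carries a methyl group and the formyl group, whose carbon is C1. One ring neighbour of C4, C2, carries the nitro group, and the other, C3, carries a hydrogen.

The step drawn here, read from left to right, is a [1,5]-sigmatropic shift of an acyl group around a cyclopentadiene ring.

What changes in the drawing? C1-C3 forms and C1-C4 breaks. Around the ring, C4-C2 rises to a double bond and C6-C8 rises to a double bond. Meanwhile C3-C6 drops to a single bond and C8-C2 drops to a single bond.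

What would you predict from the structures alone? The forecaster reasoned that the formyl carbon could bridge C4 and C3. The forecaster thought that the carbonyl group would help the transition state with a low-lying vacant orbital. It expected this group to move much more easily than hydrogen or an alkyl group. The nitro group was expected to lower the barrier slightly through polar push-pull character.

The product side was judged next. The forecaster reasoned that a quaternary carbon would give way to a tertiary one. It thought that the methyl group would help by sitting on a more substituted diene. The nitro and formyl groups should no longer compete on neighbouring atoms. The forecaster concluded that the step should be exothermic.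

Now, how high is the climb? Barriers are counted from the reactant at its lowest located minimum; unless something else is named they are given in electronic energy, in the gas phase, at ωB97M-V/def2-TZVP//B3LYP-D3(BJ)/def2-SVP. The calculation arrives at a 14.7 kcal/mol barrier in electronic energy above the reactant at its lowest located minimum at ωB97M-V/def2-TZVP//B3LYP-D3(BJ)/def2-SVP in the gas phase. The blind forecast of 21.0 kcal/mol for the barrier in electronic energy above the reactant at its lowest located minimum at ωB97M-V/def2-TZVP//B3LYP-D3(BJ)/def2-SVP in the gas phase came out 6.3 kcal/mol too high.

Where else could you start counting? Take the other starting point and you get a 14.7 kcal/mol barrier in electronic energy above the minimum at the reactant end of the path at ωB97M-V/def2-TZVP//B3LYP-D3(BJ)/def2-SVP in the gas phase.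

What do other levels give for this same saddle point? With the saddle point and the minima on both sides kept as optimised at B3LYP-D3(BJ)/def2-SVP, the barrier in electronic energy above the reactant at its lowest located minimum in the gas phase comes to 14.4 kcal/mol at B3LYP-D3(BJ)/def2-SVP, 13.8 kcal/mol at B3LYP-D3(BJ)/def2-TZVP, 13.5 kcal/mol at M06-2X/6-31G(d), 12.9 kcal/mol at M06-2X/def2-TZVP and 14.7 kcal/mol at ωB97M-V/def2-TZVP.

Now read each shift against the level of the geometry. Begin here: going from B3LYP-D3(BJ)/def2-SVP to B3LYP-D3(BJ)/def2-TZVP//B3LYP-D3(BJ)/def2-SVP, in electronic energy in the gas phase, moves the barrier, counted from the reactant at its lowest located minimum, by 0.6 kcal/mol, which counts as about the same. Next, going from B3LYP-D3(BJ)/def2-SVP to M06-2X/6-31G(d)//B3LYP-D3(BJ)/def2-SVP, in electronic energy in the gas phase, moves the barrier, counted from the reactant at its lowest located minimum, by 0.9 kcal/mol, which counts as about the same. Then, going from B3LYP-D3(BJ)/def2-SVP to M06-2X/def2-TZVP//B3LYP-D3(BJ)/def2-SVP, in electronic energy in the gas phase, lowers the barrier, counted from the reactant at its lowest located minimum, by 1.5 kcal/mol.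

And what about a continuum around the molecule? Take acetonitrile's model: going from the gas phase to the SMD (solvation model based on density) continuum model of acetonitrile at B3LYP-D3(BJ)/def2-SVP, in electronic energy, moves the barrier, counted from the reactant at its lowest located minimum, by 0.8 kcal/mol, which counts as about the same. Next, going from the gas phase to a conductor-like polarizable continuum model of toluene at B3LYP-D3(BJ)/def2-SVP, in electronic energy, moves the barrier, counted from the reactant at its lowest located minimum, by 0.5 kcal/mol, which counts as about the same. Finally, going from the gas phase to the SMD (solvation model based on density) continuum model of toluene at B3LYP-D3(BJ)/def2-SVP, in electronic energy, moves the barrier, counted from the reactant at its lowest located minimum, by 0.2 kcal/mol, which counts as about the same.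

So where does the step lead? The path has a reaction energy in electronic energy between the minima at the two ends of the path at B3LYP-D3(BJ)/def2-SVP in the gas phase that comes to -0.3 kcal/mol. It also has a reaction energy in electronic energy between the minima at the two ends of the path at ωB97M-V/def2-TZVP//B3LYP-D3(BJ)/def2-SVP in the gas phase that comes to -0.8 kcal/mol. The step shows a reaction energy in electronic energy between the separate, relaxed molecules of the two sides at ωB97M-V/def2-TZVP//B3LYP-D3(BJ)/def2-SVP in the gas phase that comes to -0.8 kcal/mol. The blind forecast of -6.0 kcal/mol for the reaction energy in electronic energy between the separate, relaxed molecules of the two sides at ωB97M-V/def2-TZVP//B3LYP-D3(BJ)/def2-SVP in the gas phase came out 5.2 kcal/mol too low.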